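`C/[N:2]=[C:8](/N)[C:3](=O)[C:4](=O)[OH:6]`

One bond has to be made, N2-H6, and two have to be broken, O6-H6 and C4-C3. The reactant `C/[N:2]=[C:8](/N)[C:3](=O)[C:4](=O)[OH:6]` carries a carboxylic acid group whose carbon C4 is joined to the ketone carbon C3, and C3 in turn is joined to C8, the carbon of the amidine unit. C8 is double-bonded to N2, which bears a methyl group, and it holds an amino group as well. The products are `C[NH:2][C:8](N)=[C:3]=O` and `O=[C:4]=[O:6]`. Reading the two sides against each other, H6 leaves the acid oxygen O6 and ends on the imine nitrogen N2, while C4 departs with both of its oxygens as carbon dioxide. The remaining changes are changes of order. C4-O6 rises to a double bond, C3-C8 rises to a double bond, and C8-N2 drops to a single bond, so the fragment that stays behind is a ketene with two amino substituents on C8. Counting round the reacting atoms H6, N2, C8, C3, C4 and O6 gives a ring of six atoms at the transition state.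

Three questions are open. Does the hydrogen leave O6 at the pace at which it arrives on N2? Where does the cleavage of the carbon-carbon bond stand relative to that transfer? And where on the path does the transition state lie, and how high?

Two conventions are needed. For the bonding measures, charges are IAO charges and bond orders are Wiberg bond orders in the IAO basis. For the energies, what follows is electronic energy at B3LYP-D3(BJ)/def2-SVP in the gas phase wherever nothing else is named, with each barrier counted from the minimum at the reactant end of the path.

The place to look at on the reactant side of the path is H6 between its two heteroatoms, with the carbon-carbon bond beside it for contrast: at 24% of the stretch of the path in which the bonds change the electronic energy at B3LYP-D3(BJ)/def2-SVP in the gas phase is 18.5 kcal/mol above the minimum at the reactant end of the path, with N2-H6 at 1.38 Å (bond order 0.29), O6-H6 at 1.15 Å (0.55), C4-C3 at 1.66 Å (0.77). As for the two bonds to hydrogen, along the path O6-H6 and N2-H6 change together. The carbon-carbon bond is a separate matter, and here along the path C4-C3 lags behind O6-H6. In terms of the overall shape, the path runs in two stages through a single transition state, with no minimum between them.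

The next question is the position of the top of the profile. In the calculation the transition state comes at 31% of the stretch of the path in which the bonds change. The climb to that point is a barrier in electronic energy above the minimum at the reactant end of the path at B3LYP-D3(BJ)/def2-SVP in the gas phase that comes to 24.1 kcal/mol. A single-point energy on the same geometry yields a barrier in electronic energy above the minimum at the reactant end of the path at ωB97M-V/def2-TZVP//B3LYP-D3(BJ)/def2-SVP in the gas phase that comes to 28.1 kcal/mol.

Beyond the saddle point the interest shifts from H6 to the fragment that is leaving. What remains to be examined is the separation of C4 from C3, and whether any bonding is left between H6 and O6. At the product end of the stretch, at 99% of the stretch of the path in which the bonds change the electronic energy at B3LYP-D3(BJ)/def2-SVP in the gas phase is 14.7 kcal/mol above the minimum at the reactant end of the path, with N2-H6 at 1.01 Å (bond order 0.89), O6-H6 at 3.09 Å (0.00), C4-C3 at 2.33 Å (0.16).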